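`[H]/N=C/[C:8](N)([C-:9]=[NH2+:6])/[CH:4]=N/[H]`

The bonds that form and break in this rearrangement lie in a ring of three atoms, C8, C9 and C4. The reactant is `[H]/N=C/[C:8](N)([C-:9]=[NH2+:6])/[CH:4]=N/[H]`. In it C8 is a carbon with four substituents: an amino group, two imine-bearing carbons, of which C4 is one, and C9. C9 carries a formal negative charge and is drawn with a double bond to N6, which carries the formal positive charge. The product is `[H]/N=C/[C:8](N)=[C:9](/[CH:4]=N/[H])[NH2:6]`. There C4 with its imine group is attached to C9, N6 is a plain amino nitrogen, and both formal charges are gone.

Read off the drawn structures, the step is a shift of the imine-bearing carbon from one neighbour to the next. C9-C4 forms. C8-C4 breaks. C9-N6 drops to a single bond, and C9-C8 rises to a double bond. The structures leave several things open. Where along the path does the transition state lie? Do the bonds change in one go or in separate episodes? How high is the barrier, and where does the energy stand once the migrating carbon has arrived?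

Two conventions are needed for what follows: bond orders are Wiberg bond orders in the IAO basis, and energies are given in electronic energy at B3LYP-D3(BJ)/def2-SVP in the gas phase, unless something else is named, and a barrier is counted from the minimum at the reactant end of the path.

On the question of the overall course, along the path the bonds change in one stage. The thing to look at on the way up is the position of C4 between its old and its new partner. The calculation finds that 25% into the stretch of the path in which the bonds change, the electronic energy at B3LYP-D3(BJ)/def2-SVP in the gas phase stands at 15.9 kcal/mol above the minimum at the reactant end of the path; C9-C4 is 1.91 Å long (bond order 0.34), C8-C4 is 1.65 Å long (0.73).

Next comes the location of the saddle point. According to the calculation, the transition state comes at 36% of the stretch of the path in which the bonds change, and judged by how far the bond changes have come, the transition state is central. For the two bonds to the migrating carbon, the calculation finds that C9-C4 is half changed at 38% of the stretch of the path in which the bonds change, and that C8-C4 is half changed at 45% of that stretch.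

The height of the saddle point is the next question. The calculation gives a 17.8 kcal/mol barrier in electronic energy above the minimum at the reactant end of the path at B3LYP-D3(BJ)/def2-SVP in the gas phase. Single-point energies on the same geometries give a 21.4 kcal/mol barrier in electronic energy above the minimum at the reactant end of the path at ωB97M-V/def2-TZVP//B3LYP-D3(BJ)/def2-SVP in the gas phase.

What remains is the product end of the path, where the point of interest is again the distance of C4 from each of its two neighbours in the three-membered ring, along with the energy. The calculation finds that 99% into the stretch of the path in which the bonds change, the electronic energy at B3LYP-D3(BJ)/def2-SVP in the gas phase stands at -14.2 kcal/mol above the minimum at the reactant end of the path; C9-C4 is 1.48 Å long (bond order 1.05), C8-C4 is 2.23 Å long (0.07).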